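`C[O:9][C@:4](C)(O)[C:1](C)(O)[OH:5]`

The bonds C4-O5 and C1-O9 have to form and C4-O9 and C1-O5 have to break in `C[O:9][C@:4](C)(O)[C:1](C)(O)[OH:5]>>C[O:9][C@@:1](C)(O)[C:4](C)(O)[OH:5]`: how high is the barrier of this step, and what margin belongs to a further step of its class? In this step, as in every member of its class, two carbon-oxygen bonds form and two carbon-oxygen bonds break; the members are steps that start from one molecule, all from two public data sets and recomputed here. Of a structure only the changing bonds, and which of them have an atom in common, decide on membership; 9 non-hydrogen atoms is the largest member's size. The reactant is one neutral, open chain of four carbons, all its bonds drawn single. C1 and C4 are the two inner carbons, bonded to each other, and each of them bears a methyl group, which forms an end of the chain. C4 also bears a hydroxy group and the methoxy group, whose oxygen is O9; it is the one stereocentre drawn in the reactant. C1 bears two hydroxy groups, and the oxygen of one of them is O5. Beyond the carbon it is leaving, O9 bears a methyl group, and O5 bears a hydrogen. Each of C1, C4, O5 and O9 stands in two of the four changing bonds, and at the saddle point these reacting atoms form a ring of four atoms. In the product, O9 stands on C1 and O5 on C4: C1 now bears the methoxy group and one hydroxy group and is the stereocentre drawn, and C4 now bears two hydroxy groups. The plain structures differ in the sign of that stereocentre alone, so the product is the mirror image of the reactant. In this class one molecule passes through the saddle point; its barriers here are measured from the minimum at the reactant end of the path, at B3LYP-D3(BJ)/def2-SVP, on that level's own geometries and harmonic frequencies, the gas ideal at 1 atm, 298.15 K. To the electronic barrier are added the changes in zero-point energy and thermal enthalpy and the entropy term, which is minus the temperature times the change in entropy. -5.1 kcal/mol: that is the correction of this step, whose barrier is 78.1 kcal/mol in electronic energy and 73.0 kcal/mol in free energy. By itself the entropy term is -1.9 kcal/mol: on one molecule's way to the saddle point, translation and nearly all rotation stay as they were. In the 127 steps counted for this class the median correction is -3.5 kcal/mol, four in five from -4.9 kcal/mol to -2.6 kcal/mol; this step's correction lies under that range. For a further step of the class: its electronic barrier less 3.5 kcal/mol, margin 1.4 kcal/mol: enough in at least four of five counted steps. What the median correction gives here, 74.6 kcal/mol, misses the computed 73.0 kcal/mol by 1.6 kcal/mol: outside the margin.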